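`CO[C:8]1=[C:1](O[Si](C)(C)C)[CH2:5][C:4](=O)[O:2][CH2:7]1>>CO[C:8]([C:1](O[Si](C)(C)C)=[CH2:5])=[CH2:7].O=[C:4]=[O:2]`

`CO[C:8]1=[C:1](C)[CH2:5][C:4](=O)[O:2][CH2:7]1>>CO[C:8]([C:1](C)=[CH2:5])=[CH2:7].O=[C:4]=[O:2]`

Taken from left to right as drawn, the one reaction is a retro-hetero-Diels-Alder loss of carbon dioxide from a 3,6-dihydro-2-pyranone to a diene and so is the other.

The single change between the two structures is the group on C1: the trimethylsiloxy member carries a trimethylsiloxy group there, bound through its oxygen, and the methyl member carries a methyl group, bound through its carbon. On the left-hand side of each reaction stands one molecule, a six-membered ring of the atoms C8, C1, C5, C4, O2 and C7, with a carbonyl group at C4 and a double bond between C8 and C1. On the right-hand side stand two molecules: an open-chain diene with the carbon chain C5, C1, C8, C7, and carbon dioxide, which holds C4 and O2. In both reactions, C5-C4 and C7-O2 break. C5-C1 rises to a double bond, C8-C7 rises to a double bond, O2-C4 rises to a double bond, and C1-C8 drops to a single bond. The changed group therefore stands directly on an atom whose bonds change, on each side. C1 is bonded to C5, an end of the broken C5-C4 bond, while C7, the carbon that parts from O2, lies further off. In the diene, C1 is an inner carbon.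

For both members the reaction energy is taken between the separate, relaxed molecules of the two sides, right-hand side less left-hand side; only the level changes; the reaction energies stay electronic and in the gas phase; reactants and products keep the structures optimised at B3LYP-D3(BJ)/def2-SVP, at whichever level their energy is computed; which member has the lower, that is the more negative, reaction energy is said only for differences above 1.0 kcal/mol.

For the reaction energy at B3LYP/def2-SVP the calculation returns -7.4 kcal/mol for the trimethylsiloxy member and -5.9 kcal/mol for the methyl member: the trimethylsiloxy member is lower in reaction energy by 1.5 kcal/mol.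

The trimethylsiloxy member's reaction energy at B3LYP-D3(BJ)/def2-SVP amounts to -2.1 kcal/mol, the methyl member's to -1.8 kcal/mol; with a difference of 0.3 kcal/mol no lower member is named.

The methyl member's reaction energy less the trimethylsiloxy member's equals the energy of an exchange on paper, in which the methyl member's reaction runs forwards and the trimethylsiloxy member's backwards.

Putting B3LYP-D3(BJ)/def2-SVP in place of B3LYP/def2-SVP shifts the trimethylsiloxy member's reaction energy by +5.3 kcal/mol and the methyl member's by +4.1 kcal/mol; with its sign, the difference is +1.5 kcal/mol before and +0.3 kcal/mol after the change, 1.2 kcal/mol apart.

In this class, where 387 pairs of 306 reactions are counted, a pair's difference changes by a median of 0.4 kcal/mol, against 4.5 kcal/mol for a reaction energy alone, both as sizes; in eight pairs out of ten the change is 0.9 kcal/mol or less; 276 pairs can be ranked at B3LYP/def2-SVP, and at B3LYP-D3(BJ)/def2-SVP the ranking is unchanged in 258, reversed in none and lost, as too close, in 18; this pair was itself counted.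

For a pair of the class that was not counted, carry the difference at B3LYP/def2-SVP over unchanged; eight times out of ten the difference at B3LYP-D3(BJ)/def2-SVP lies within 0.9 kcal/mol of that; of the 276 ranked pairs the ranking survives in 258; the 0.4 kcal/mol of a difference compares with 4.5 kcal/mol for a reaction energy on its own: at least double; whether either level is right in itself, these counts do not say.

This pair's own difference changes by 1.2 kcal/mol between the two settings, outside the rule's 0.9 kcal/mol; at B3LYP/def2-SVP the lower reaction energy belongs to the trimethylsiloxy member; at B3LYP-D3(BJ)/def2-SVP the call is too close.

How often such an estimate holds was counted on some computed cases of the class; for further cases it may hold less often.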